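In `C[C:6]#[N+:2][CH2-:5].COB(OC)[C:9]#[CH:3]>>COB(OC)[C:9]1=[CH:3][C:6](C)=[N:2][CH2:5]1`, the bonds that have to be made are C6-C3 and C5-C9, while C6-N2 and C3-C9, each drawn triple on the left, stand double on the right. The step drawn here, read from left to right, is a 1,3-dipolar cycloaddition of a nitrile ylide to an alkyne. The nitrile ylide is `C[C:6]#[N+:2][CH2-:5]`. Its reacting chain of three atoms runs from C6 through N2 to C5. C6 carries a methyl group and is triply bonded to N2, which bears the formal positive charge. C5 is a methylene end that bears the formal negative charge and is singly bonded to N2. The alkyne is `COB(OC)[C:9]#[CH:3]`. Its two reacting carbons carry different groups: C3 bears one hydrogen, and C9 bears the dimethoxyboryl group, which is attached through its boron atom and has two methoxy groups on that boron. The labels fix how the two partners are joined. C6, the carbon with the methyl group, bonds to C3, the carbon with the hydrogen. C5, the methylene end, bonds to C9, the carbon with the boron atom.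

The product is `COB(OC)[C:9]1=[CH:3][C:6](C)=[N:2][CH2:5]1`. It contains a five-membered ring of four carbons and one nitrogen. Going around this ring as drawn, C9 is doubly bonded to C3, C3 singly bonded to C6, C6 doubly bonded to N2, N2 singly bonded to C5, and C5 singly bonded to C9. The formal charges of the ylide are absent from the drawing of the product. The methyl group remains on C6, the dimethoxyboryl group on C9 and the hydrogen on C3, while C5 keeps its two hydrogens and now stands in the ring between N2 and C9. C5-N2 is drawn as a single bond on both sides of the arrow. The boron-oxygen bonds and the methoxy groups appear unchanged in the product. At the transition state, the reacting atoms C3, C5, C6, N2 and C9 form a ring of five atoms. A bond's progress is the share made of its change in Wiberg bond order from end to end of the path; the energies, electronic, in the gas phase, at B3LYP-D3(BJ)/def2-SVP, count from the complex of the two partners. This step's barrier is 4.3 kcal/mol and its reaction energy -84.1 kcal/mol. The saddle point in numbers: C6-C3 2.33 Å (bond order 0.23) and C5-C9 2.78 Å (bond order 0.12). There the two forming bonds have come 16% of their way on the mean; in its class, 46 steps computed alike, the median is 16% and eight of ten lie between 14% and 20%: this step lies inside that span. Halved at the median of their reaction energies, -91.5 kcal/mol, these steps show a median of 16% at the saddle points of the more downhill half and of 17% in the other half: in this class the two halves do not part clearly; this step is of the less downhill half. Its class beside two others computed alike, in the order of their median reaction energies; each gives that median and the median of how far the bonds have come at the saddle points: this step's own class, 46 steps: -91.5 kcal/mol, 16%; 43 steps of the kind a 4 pi electrocyclic ring closure of a pentadienyl cation: -19.5 kcal/mol, 29%; 34 steps of the kind a [2+2] cycloreversion of a beta-lactam to an alkene and an isocyanate: +13.8 kcal/mol, 66%.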